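The 2-pyridyl member: `c1ccc([C:3]([O:2][CH2:4][CH:9]=[CH2:1])=[S:8])nc1>>c1ccc([C:3](=[O:2])[S:8][CH2:1][CH:9]=[CH2:4])nc1`

The isopropyl member: `CC(C)[C:3]([O:2][CH2:4][CH:9]=[CH2:1])=[S:8]>>CC(C)[C:3](=[O:2])[S:8][CH2:1][CH:9]=[CH2:4]`

Taken from left to right as drawn, each of the two reactions is a [3,3] rearrangement of an O-allylic thiono compound to the S-allylic thiolo compound, drawn as one step.

The single change between the two structures is the group on C3: a 2-pyridyl group in the 2-pyridyl member, an isopropyl group in the isopropyl member. The left-hand side of each reaction has an allyl chain on oxygen: O2 is bonded to C3 and to C4, and the chain runs C4, C9, C1. The right-hand side has that chain on sulfur: S8 is bonded to C3 and to C1. In both members S8-C1 is the new bond on the right-hand side, and O2-C4 is gone from it. C3-O2 is single on the left and double on the right; S8-C3 is double on the left and single on the right. C9-C1 is double on the left and single on the right; C4-C9 is single on the left and double on the right. On both sides of each reaction the changed group sits on C3, itself an atom whose bonds change; C4, C9 and C1 lie further off.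

Which member has the lower, that is the more negative, reaction energy is said only for differences above 1.0 kcal/mol; in the solvent model no structure is relaxed again: reactants and products stand as optimised in the gas phase; both reaction energies are defined alike: the difference between the reactant and the product, each at its lowest located minimum, with the left-hand side subtracted; the level B3LYP-D3(BJ)/def2-SVP and electronic energy are common to the four reaction energies.

In the gas phase the reaction energy of the 2-pyridyl member is -13.3 kcal/mol and that of the isopropyl member -12.3 kcal/mol; neither is named as the lower, since 1.0 kcal/mol is too close to call.

The 2-pyridyl member's reaction energy in a conductor-like polarizable continuum model of toluene amounts to -13.5 kcal/mol, the isopropyl member's to -12.3 kcal/mol: a difference of 1.2 kcal/mol, and the 2-pyridyl member lies lower.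

The difference, the isopropyl member's reaction energy less the 2-pyridyl member's, is itself a reaction energy: that of a formal exchange, the isopropyl member's reaction run forwards and the 2-pyridyl member's run backwards.

Between the gas phase and the conductor-like model of toluene the shifts in reaction energy are -0.2 kcal/mol for the 2-pyridyl member, 0.0 kcal/mol for the isopropyl member; the difference reads +1.0 kcal/mol in the gas phase and +1.2 kcal/mol in the conductor-like model of toluene and so changes by 0.2 kcal/mol.

In this class, where 143 pairs of 121 reactions are counted, the median shift of a reaction energy is 0.2 kcal/mol in size, the median change of a difference 0.2 kcal/mol; eight in ten differences change by 0.3 kcal/mol or less; 64 pairs can be ranked in the gas phase, and in the conductor-like model of toluene the ranking is unchanged in 57, reversed in none and lost, as too close, in 7; the pairs counted for the class include this pair.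

For a pair of the class that was not counted, the difference in the gas phase serves as the estimate in the conductor-like model of toluene, to within 0.3 kcal/mol eight times out of ten; the ranking is kept in 57 of 64 ranked pairs; here the difference is no steadier than a single reaction energy, whose median shift is 0.2 kcal/mol against 0.2 kcal/mol; whether the continuum model is right in itself, these counts do not say.

This pair's own difference changes by 0.2 kcal/mol between the two settings, within the rule's 0.3 kcal/mol; in the gas phase no lower member can be named, while in the conductor-like model of toluene the 2-pyridyl member lies lower.

How often such an estimate holds was counted on some computed cases of the class; for further cases it may hold less often.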